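Take this step, `CC(=O)c1ccc([C:2]2=[CH:3][CH2:5]O[CH2:7]2)cc1>>CC(=O)c1ccc(-[c:2]2[cH:3][cH:5]o[cH:7]2)cc1.[H][H]`, and begin with the bonds that have to change: H5-H7 forms, H5-C5 breaks and C7-H7 breaks. As drawn, from left to right, this step is a loss of dihydrogen from a five-membered ring (a 1,4-elimination across the ring).

What can you read off the drawing? The reactant has a five-membered ring made of C2, C3, C5, C7 and one oxygen, and both C5 and C7 are joined to that oxygen. C2 carries a benzene ring with an acetyl group on it, and C2 is double-bonded to C3. C5 and C7 each hold two hydrogens, and H5 and H7 are one from each of them. What does the ring look like on the right-hand side? C5-C3 rises to a double bond, C2-C7 rises to a double bond, and C3-C2 drops to a single bond. The ring stays five-membered, and the two hydrogens leave as one molecule of dihydrogen.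

You are dealing with one saddle point here, and its geometry was found at B3LYP-D3(BJ)/def2-SVP. The minima on both sides were optimised at that level as well, and every other level you will meet in this case is a single point on those geometries. So what is open? How high is the barrier at the geometry's own level? What do the other levels give for this saddle point? What reaction energy goes with each of them? And how large is each shift against the geometry's own level?

Barriers are counted from the reactant at its lowest located minimum; unless something else is named they are given in electronic energy, in the gas phase, at B3LYP-D3(BJ)/def2-SVP. How high is the saddle point, then? The step needs a 51.3 kcal/mol barrier in electronic energy above the reactant at its lowest located minimum at B3LYP-D3(BJ)/def2-SVP in the gas phase. Now keep the structures and change the level, one single point after another. The first single point brings a 55.8 kcal/mol barrier in electronic energy above the reactant at its lowest located minimum at B3LYP/6-31G(d)//B3LYP-D3(BJ)/def2-SVP in the gas phase. The second gives a 52.9 kcal/mol barrier in electronic energy above the reactant at its lowest located minimum at B3LYP-D3(BJ)/def2-TZVP//B3LYP-D3(BJ)/def2-SVP in the gas phase. For the third you get a 55.4 kcal/mol barrier in electronic energy above the reactant at its lowest located minimum at ωB97X-D/def2-TZVP//B3LYP-D3(BJ)/def2-SVP in the gas phase.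

Now for the two sides of the equation. Where do they lie relative to each other? You start from a reaction energy in electronic energy between the separate, relaxed molecules of the two sides at B3LYP-D3(BJ)/def2-SVP in the gas phase that comes to 13.5 kcal/mol. The next entry is a reaction energy in electronic energy between the separate, relaxed molecules of the two sides at B3LYP/6-31G(d)//B3LYP-D3(BJ)/def2-SVP in the gas phase that comes to 13.6 kcal/mol. After it stands a reaction energy in electronic energy between the separate, relaxed molecules of the two sides at B3LYP-D3(BJ)/def2-TZVP//B3LYP-D3(BJ)/def2-SVP in the gas phase that comes to 13.1 kcal/mol. The series closes with a reaction energy in electronic energy between the separate, relaxed molecules of the two sides at ωB97X-D/def2-TZVP//B3LYP-D3(BJ)/def2-SVP in the gas phase that comes to 15.5 kcal/mol.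

Back to the saddle point. Set each single point against the geometry's own level, in the same order as before. What does each change amount to? Begin with the first single point again. In electronic energy in the gas phase, the change from B3LYP-D3(BJ)/def2-SVP to B3LYP/6-31G(d)//B3LYP-D3(BJ)/def2-SVP raises the barrier, counted from the reactant at its lowest located minimum, by 4.5 kcal/mol. Go on to the second. In electronic energy in the gas phase, the change from B3LYP-D3(BJ)/def2-SVP to B3LYP-D3(BJ)/def2-TZVP//B3LYP-D3(BJ)/def2-SVP raises the barrier, counted from the reactant at its lowest located minimum, by 1.6 kcal/mol. And what about the third? In electronic energy in the gas phase, the change from B3LYP-D3(BJ)/def2-SVP to ωB97X-D/def2-TZVP//B3LYP-D3(BJ)/def2-SVP raises the barrier, counted from the reactant at its lowest located minimum, by 4.1 kcal/mol.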